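`CC[C:5]#[N+:4][N-:3]C.OC[C:1]#[CH:7]>>CC[c:5]1[n:4][n:3](C)[c:1](CO)[cH:7]1`

`CC[C:5]#[N+:4][N-:3]C.C1CC1[C:1]#[CH:7]>>CC[c:5]1[n:4][n:3](C)[c:1](C2CC2)[cH:7]1`

Taken from left to right as drawn, each of the two reactions is a 1,3-dipolar cycloaddition of a nitrile imine to an alkyne.

Both members start from one nitrile imine, `CC[C:5]#[N+:4][N-:3]C`, with C5, N4 and N3 in a row, a triple bond between C5 and N4, and formal charges of plus on N4 and minus on N3. Its partner on the left-hand side is a terminal alkyne with its triple bond between C1 and C7: `[CH:7]#[C:1]CO` in the hydroxymethyl member and `[CH:7]#[C:1]C1CC1` in the cyclopropyl member. The right-hand side of each reaction is a single molecule, `CC[c:5]1[cH:7][c:1](CO)[n:3](C)[n:4]1` for the hydroxymethyl member and `CC[c:5]1[cH:7][c:1](C2CC2)[n:3](C)[n:4]1` for the cyclopropyl member. Each product has two bonds that the left-hand side lacks, C5-C7 and N3-C1, and these close a five-membered ring of C5, N4, N3, C1 and C7. Neither C5-N4 nor C7-C1 breaks outright, but both triple bonds are gone, and the two pairs of atoms are now joined by ring bonds. The one group changed is the substituent on C1: hydroxymethyl in one member, cyclopropyl in the other. On the left-hand side this group sits directly on the alkyne carbon C1, an atom whose bonds change. On the right-hand side it sits on that same atom, now a ring carbon between N3 and C7.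

Neither the kind of energy nor the level changes: each number is an electronic reaction energy at B3LYP-D3(BJ)/def2-SVP; right-hand side less left-hand side, taken between the separate, relaxed molecules of the two sides: that is either member's reaction energy; a difference of 1.0 kcal/mol or less is too close to call; above that, the lower reaction energy is the more negative or less positive one; in the solvent model no structure is relaxed again: reactants and products stand as optimised in the gas phase.

The hydroxymethyl member has a reaction energy of -114.9 kcal/mol in the gas phase, the cyclopropyl member one of -111.2 kcal/mol: a difference of 3.7 kcal/mol, and the hydroxymethyl member lies lower.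

In a conductor-like polarizable continuum model of acetonitrile the reaction energy of the hydroxymethyl member is -112.1 kcal/mol and that of the cyclopropyl member -109.1 kcal/mol; the difference comes to 3.0 kcal/mol, and the lower value belongs to the hydroxymethyl member.

Subtracting the hydroxymethyl member's reaction energy from the cyclopropyl member's gives the energy of a formal exchange: the cyclopropyl member's reaction forwards, the hydroxymethyl member's backwards.

Putting the conductor-like model of acetonitrile in place of the gas phase shifts the hydroxymethyl member's reaction energy by +2.8 kcal/mol and the cyclopropyl member's by +2.1 kcal/mol; the difference between the two changes by 0.7 kcal/mol, from +3.7 kcal/mol to +3.0 kcal/mol.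

Within the class (190 counted pairs from 199 reactions), the median sizes are 1.4 kcal/mol for the shift of a reaction energy and 0.6 kcal/mol for the change of a difference; in eight pairs out of ten the change stays at 1.3 kcal/mol or less; of 136 pairs with a lower member in the gas phase, that member is still the lower in the conductor-like model of acetonitrile in 119, the other one in none, and the call is too close in 17; this pair is one of the pairs counted for the class.

For a pair of the class that was not counted, no correction is applied: the difference in the gas phase is taken over in the conductor-like model of acetonitrile, and eight times out of ten that misses by 1.3 kcal/mol or less; in 119 of the 136 ranked pairs the lower member stays the same; single reaction energies are shifted at least twice as much, 1.4 kcal/mol against 0.6 kcal/mol in the median; whether the continuum model is right in itself, these counts do not say.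

In this pair the difference changes by 0.7 kcal/mol, within the rule's 1.3 kcal/mol; in the gas phase as in the conductor-like model of acetonitrile, the lower reaction energy belongs to the hydroxymethyl member.

How often such an estimate holds was counted on some computed cases of the class; for further cases it may hold less often.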